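`COc1ccccc1[C:3]1=[CH:7][CH2:8][O:1][S@@:6](=O)[CH2:5]1`

Exam question: what are the two sides of this step, and which bonds between its labelled atoms are gone or changed on the product side?

C3 carries an aryl ring with a methoxy group ortho to the point of attachment, and C7 carries one hydrogen. C5 and C8 are methylene carbons, C5 bonded to S6 and C8 bonded to O1. S6 carries a further oxygen, drawn doubly bonded and without a label, and the drawing specifies its configuration. The step as drawn is `COc1ccccc1[C:3]1=[CH:7][CH2:8][O:1][S@@:6](=O)[CH2:5]1>>COc1ccccc1[C:3]([CH:7]=[CH2:8])=[CH2:5].O=[S:6]=[O:1]`. As drawn, from left to right, this step is a retro-hetero-Diels-Alder loss of sulfur dioxide from a sultine to a diene.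

The left side is one molecule, the sultine `COc1ccccc1[C:3]1=[CH:7][CH2:8][O:1][S@@:6](=O)[CH2:5]1`, a six-membered ring of C3, C7, C8, O1, S6 and C5, with its ring double bond between C3 and C7. The right side holds two molecules. One is the open-chain diene `[CH2:8]=[CH:7][C:3](=[CH2:5])c1ccccc1OC`, in which C5, C3, C7 and C8 form a chain of four carbons with the aryl ring on C3. The other is sulfur dioxide, `O=[S:6]=[O:1]`, made up of S6, O1 and the unlabelled oxygen. No atom on either side carries a formal charge as drawn.

Two bonds break: C5-S6 and C8-O1. No bond forms between atoms that were apart in the sultine. C5-C3 rises to a double bond, and C7-C8 rises to a double bond. C3-C7 drops to a single bond, and O1-S6 rises to a double bond. S6 ends with two oxygens and no carbon, and its stereocentre is gone.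

The comparison is of electronic energies in the gas phase; both levels are run on one set of geometries, from B3LYP-D3(BJ)/def2-SVP; by reaction energy is meant the difference between the separate, relaxed molecules of the two sides. For this step the calculation gives a reaction energy of 17.7 kcal/mol at B3LYP-D3(BJ)/def2-SVP and of 7.1 kcal/mol at B3LYP-D3(BJ)/def2-TZVP: the reaction energy shifts by -10.6 kcal/mol. Within the class, over 326 counted steps, the median shift is -10.8 kcal/mol, with eight of ten between -11.6 kcal/mol and -10.1 kcal/mol; among those counted, this step lies inside that span. Given a further step of the class, the estimate of the reaction energy at B3LYP-D3(BJ)/def2-TZVP is the value at B3LYP-D3(BJ)/def2-SVP less 10.8 kcal/mol; 0.8 kcal/mol is the margin (how far that span reaches from its median); what the margin covers is the shift's spread among the counted steps, not the error of either level. Worked on this step, 17.7 kcal/mol less 10.8 kcal/mol makes 6.9 kcal/mol, where B3LYP-D3(BJ)/def2-TZVP gives 7.1 kcal/mol; the difference, 0.2 kcal/mol, is inside the margin.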